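The reaction `COC(=O)C[C:4]#[N+:3][S-:8].CC/[CH:1]=[N:7]/C>>CC[C@@H:1]1[C:4](CC(=O)OC)=[N:3][S:8][N:7]1C` has to make two bonds, C4-C1 and S8-N7, and it breaks none outright. C1-N7, a double bond in the imine `CC/[CH:1]=[N:7]/C`, drops to a single bond. C4-N3 is drawn as a triple bond in the nitrile sulfide `COC(=O)C[C:4]#[N+:3][S-:8]` and as a double bond in the product `CC[C@@H:1]1[C:4](CC(=O)OC)=[N:3][S:8][N:7]1C`. In the nitrile sulfide, N3 carries the formal positive charge and S8 the formal negative charge; the product is drawn with neither. C4-C1 joins the carbon of the nitrile sulfide to the carbon of the imine, and S8-N7 joins the sulfur of one partner to the nitrogen of the other. The product holds a ring of five members. Read around it, the atoms run C1, C4, N3, S8, N7. S8, at the end of the chain in the nitrile sulfide, stands between N3 and N7 in the ring. C1 keeps its ethyl group and its hydrogen and ends with four single bonds, N7 keeps its methyl group, and C4 keeps the methylene that links it to the ester group. The ester group is drawn alike on both sides.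

The step drawn here, read from left to right, is a 1,3-dipolar cycloaddition of a nitrile sulfide to an imine. This way round is one of two ways in which these two partners could add; calculation alone does not settle which way such partners take in an experiment.

For what comes next, here the level is B3LYP-D3(BJ)/def2-SVP in the gas phase, energies are told in electronic energy and a barrier is measured from the complex of the two partners, save where something else is named. For the bonds, the charges are IAO charges and the bond orders are of Wiberg's kind, in the IAO basis. Where on the path does the transition state lie? The transition state is reached at 37% of the stretch of the path in which the bonds change. There the bonds to look at are C4-C1 and S8-N7. The point at 37% of the stretch of the path in which the bonds change has an electronic energy at B3LYP-D3(BJ)/def2-SVP in the gas phase of 21.7 kcal/mol above the complex of the two partners, with 2.10 Å for C4-C1 (bond order 0.35), 2.60 Å for S8-N7 (0.28). How high is the barrier of this step? The calculation gives a barrier of 21.7 kcal/mol at B3LYP-D3(BJ)/def2-SVP in the gas phase, in electronic energy, above the complex of the two partners, and beside it a barrier of 25.3 kcal/mol at ωB97M-V/def2-TZVP//B3LYP-D3(BJ)/def2-SVP in the gas phase, in electronic energy, above the complex of the two partners. How far have the two forming bonds come at the transition state? At the transition state the two forming bonds stand, on average, at 33% of their change in bond order; under 40% counts as early and over 60% as late, so it is early; the per cent of the stretch measures something else, the place on the way. Along the path the bonds change in one stage.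

The next look goes again to C4-C1 and S8-N7. The point at 75% of the stretch of the path in which the bonds change has an electronic energy at B3LYP-D3(BJ)/def2-SVP in the gas phase of 2.5 kcal/mol above the complex of the two partners, with 1.60 Å for C4-C1 (bond order 0.90), 2.29 Å for S8-N7 (0.72). At 75% of that stretch the path is not yet at its end: the energy there lies 23.0 kcal/mol above the minimum at the product end of the path. The step has a reaction energy of -20.5 kcal/mol at B3LYP-D3(BJ)/def2-SVP in the gas phase, in electronic energy, between the minima at the two ends of the path. This step's reaction energy is better taken from ωB97M-V/def2-TZVP, which on the same geometries gives -31.7 kcal/mol.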